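`CC(C)[C@H:6]1[CH:5]=[N:4][CH2:7]1>>CC(C)/[CH:6]=[CH:5]/[N:4]=[CH2:7]`

`O=[N+]([O-])[C@H:6]1[CH:5]=[N:4][CH2:7]1>>O=[N+]([O-])/[CH:6]=[CH:5]/[N:4]=[CH2:7]`

Each of the two reactions drawn here, read from left to right, is a four-electron ring opening of a 1-azetine.

What stays the same in both is the ring: the isopropyl member and the nitro member each start from a four-membered ring of three carbons and one nitrogen, with one double bond in it. That double bond is C5-N4. N4 is also bonded to the methylene carbon C7, and C6 is bonded to both C7 and C5. In each reaction one bond breaks, C6-C7, and no bond forms between atoms that were unconnected. C6-C5 rises to a double bond, N4-C7 rises to a double bond, and C5-N4 drops to a single bond. Besides a hydrogen, C6 carries the one group that differs: isopropyl in the isopropyl member, nitro in the nitro member. That group sits directly on C6, an atom of the breaking bond. Each product is an open chain of C6, C5, N4 and C7, with the group at the C6 end and the methylene C7 at the other.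

Both kinds of energy rest on the geometries computed at B3LYP-D3(BJ)/def2-SVP, and the harmonic frequencies are computed there too; gaps of 1.0 kcal/mol or less are left uncalled; the level B3LYP-D3(BJ)/def2-SVP and the gas phase apply to every barrier here; a barrier means, for both members, the height above the reactant at its lowest located minimum; 298.15 K and 1 atm, ideal gas, are the conditions of the free energies.

In electronic energy, the isopropyl member has a barrier of 33.2 kcal/mol and the nitro member one of 28.8 kcal/mol, a gap of 4.4 kcal/mol with the nitro member as the lower.

For the isopropyl member the barrier in free energy is 30.9 kcal/mol, for the nitro member it is 27.5 kcal/mol: the nitro member has the lower barrier, by 3.4 kcal/mol.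

From electronic energy to free energy the isopropyl member's barrier moves by -2.3 kcal/mol and the nitro member's by -1.3 kcal/mol; with its sign, as the nitro member's barrier less the isopropyl member's, the gap reads -4.4 kcal/mol and then -3.4 kcal/mol: a move of 1.0 kcal/mol.

Among 399 counted pairs that 336 reactions of the class form, the sizes of the moves have these medians: 1.6 kcal/mol for a barrier, 0.3 kcal/mol for a gap; for eight of ten gaps the move is 0.7 kcal/mol or less; among the 266 pairs with a called gap in electronic energy the order is the same in free energy for 251, the other way round for none and too close to call for 15; this pair is among those counted.

For a further pair of this class, the gap in free energy is usually found within 0.7 kcal/mol of the gap in electronic energy; a single barrier is another matter: its median move, 1.6 kcal/mol, is at least twice the gap's, 0.3 kcal/mol; the 0.7 kcal/mol comes from the spread of the gaps' moves and says nothing of the error of the harmonic treatment.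

Worked on this pair: a move of 1.0 kcal/mol, beyond the allowance of 0.7 kcal/mol; the pair's order holds: the nitro member has the lower barrier in electronic energy and in free energy.

How often such an estimate holds was counted on some computed cases of the class; for further cases it may hold less often.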